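The difluoromethyl member: `FC(F)[C:6]1=[CH:8][C:5](=[O:10])[C:4](=[O:1])[O:3]1>>FC(F)[C:6]([CH:8]=[C:5]=[O:10])=[O:3].[C-:4]#[O+:1]`. The isopropoxy member: `CC(C)O[C:6]1=[CH:8][C:5](=[O:10])[C:4](=[O:1])[O:3]1>>CC(C)O[C:6]([CH:8]=[C:5]=[O:10])=[O:3].[C-:4]#[O+:1]`. Taken from left to right as drawn, the one reaction is a loss of carbon monoxide from a furan-2,3-dione to an alpha-oxoketene and so is the other.

The single change between the two is the group on C6: a difluoromethyl group in the difluoromethyl member, an isopropoxy group bound through its own oxygen in the isopropoxy member. Left-hand side of each reaction: one molecule, a five-membered ring with two neighbouring carbonyl groups and one ring double bond. The ring runs O3, C4, C5, C8, C6 and back to O3, with O1 on C4 and O10 on C5. Right-hand side: two molecules, an open chain and carbon monoxide. The chain has the ketene unit of C5 and O10, then C8, then C6 with O3 as its carbonyl oxygen; the carbon monoxide is C4 and O1. In both members O3-C4 and C4-C5 break. O3-C6 rises to a double bond, C5-C8 rises to a double bond, C4-O1 rises to a triple bond, and C8-C6 drops to a single bond. On each side the changed group sits directly on C6, an atom whose bonds change: a ring carbon on the left-hand side, the carbonyl carbon of the chain on the right-hand side.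

Two reaction energies within 1.0 kcal/mol of each other are too close to call; otherwise the more negative one is named as the lower; only the medium changes; the reaction energies stay electronic and at B3LYP-D3(BJ)/def2-SVP; either member's reaction energy is a difference between the separate, relaxed molecules of the two sides: right-hand side less left-hand side; the structures of reactants and products were optimised once, in the gas phase, and both media use them. Taken in the gas phase, the reaction energy is 16.5 kcal/mol in the difluoromethyl member's case and 9.7 kcal/mol in the isopropoxy member's: the isopropoxy member is lower in reaction energy by 6.8 kcal/mol. The reaction energies in a conductor-like polarizable continuum model of acetonitrile are 18.0 kcal/mol (the difluoromethyl member) and 12.6 kcal/mol (the isopropoxy member): the isopropoxy member is lower in reaction energy by 5.4 kcal/mol. The difference, the isopropoxy member's reaction energy less the difluoromethyl member's, is what a formal exchange would cost or give: the isopropoxy member's reaction forwards together with the difluoromethyl member's backwards. Between the gas phase and the conductor-like model of acetonitrile the shifts in reaction energy are +1.5 kcal/mol for the difluoromethyl member, +2.9 kcal/mol for the isopropoxy member; with its sign, the difference is -6.8 kcal/mol before and -5.4 kcal/mol after the change, 1.4 kcal/mol apart. The count for this class covers 341 pairs built from 235 reactions: a pair's difference changes by a median of 0.4 kcal/mol, against 1.7 kcal/mol for a reaction energy alone, both as sizes; in eight pairs out of ten the change is 1.0 kcal/mol or less; a lower member can be named in the gas phase in 196 pairs: in the conductor-like model of acetonitrile the same member is lower in 185, the other in 1, and the call is too close in 10; this pair was itself counted. If a further pair from the class is to be judged, the difference in the gas phase is kept as the estimate in the conductor-like model of acetonitrile, with 1.0 kcal/mol either way covering eight cases out of ten; in 185 of the 196 ranked pairs the lower member stays the same; for a single reaction energy the median shift is 1.7 kcal/mol, two times the difference's 0.4 kcal/mol or more; the 1.0 kcal/mol reflects how the differences scatter, not how accurate the continuum model is. This pair: a change of 1.4 kcal/mol in the difference, outside the 1.0 kcal/mol that covers eight pairs in ten; the isopropoxy member stays the lower member, in the gas phase and in the conductor-like model of acetonitrile.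

How often such an estimate holds was counted on some computed cases of the class; for further cases it may hold less often.

On the same geometries the more reliable ωB97M-V/def2-TZVP gives gas-phase reaction energies of +9.9 kcal/mol for the difluoromethyl member and +2.4 kcal/mol for the isopropoxy member.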